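What number should I quote as the barrier when `[CH2:7]=[S+:6][O-:5]` adds to `[CH2:1]=[CH:4]C(=O)OC`?

Start with what the drawings show. In `[CH2:7]=[S+:6][O-:5]`, the sulfine, a bare methylene carbon C7 is double-bonded to S6, which carries the positive formal charge. S6 is bonded to O5, which carries the negative one. In `[CH2:1]=[CH:4]C(=O)OC`, methyl acrylate, C4 bears the methyl ester group and is double-bonded to the terminal methylene carbon C1. The product is a five-membered ring of C4, O5, S6, C7 and C1, with the ester group still on C4. Two bonds form, C7-C1 and O5-C4. C7-S6 drops to a single bond, and so does C1-C4. We are talking about one saddle point, the exo one, where the ester carbonyl group is s-cis to the C1-C4 double bond and the reacting atoms form a ring of five atoms.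

What would one predict before any calculation? The ester group should lower the empty orbital of the acrylate, and that should ease the approach of the sulfine. The forecaster judged the carbon-sulfur pi bond of the unsubstituted sulfine to be weak and easily given up. For the whole step, two new sigma bonds would replace one strong alkene pi bond and one weak carbon-sulfur pi bond. The weak sulfur-oxygen single bond of the ring should take back part of that gain.

Your question has several correct answers, because one saddle point carries several numbers. Each needs its terms stated, so let us fix ours: barriers are counted from the separated molecules; unless something else is named they are given in electronic energy, in the gas phase, at ωB97M-V/def2-TZVP//B3LYP-D3(BJ)/def2-SVP. With those terms, the saddle point stands at a 16.5 kcal/mol barrier in electronic energy above the separated molecules at ωB97M-V/def2-TZVP//B3LYP-D3(BJ)/def2-SVP in the gas phase. The blind forecast of 13.0 kcal/mol for the barrier in electronic energy above the separated molecules at ωB97M-V/def2-TZVP//B3LYP-D3(BJ)/def2-SVP in the gas phase came out 3.5 kcal/mol too low. For the whole step, the calculation arrives at a -34.5 kcal/mol reaction energy in electronic energy between the separate, relaxed molecules of the two sides at ωB97M-V/def2-TZVP//B3LYP-D3(BJ)/def2-SVP in the gas phase. The blind forecast of -36.0 kcal/mol for the reaction energy in electronic energy between the separate, relaxed molecules of the two sides at ωB97M-V/def2-TZVP//B3LYP-D3(BJ)/def2-SVP in the gas phase came out 1.5 kcal/mol too low, which counts as a hit.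

Now take the starting point of the count. The two partners also form a complex, and that minimum can serve as the zero. Counted from there, the same saddle point has a 22.8 kcal/mol barrier in electronic energy above the complex of the two partners at ωB97M-V/def2-TZVP//B3LYP-D3(BJ)/def2-SVP in the gas phase. The two zeros can also be set side by side at the level of the geometries: counted from the complex of the two partners the barrier in electronic energy at B3LYP-D3(BJ)/def2-SVP in the gas phase is 9.7 kcal/mol higher than counted from the separated molecules. The depth of the complex is no sharp number here: in a double-zeta basis close partners borrow each other's basis functions, and that lowers both the complex and the transition state by a few kcal/mol against the separated molecules.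

Next, keep the geometries and change the method of the energy alone. Side by side, the barrier in electronic energy above the separated molecules in the gas phase, always with the saddle point and the minima on both sides as optimised at B3LYP-D3(BJ)/def2-SVP, comes to 4.9 kcal/mol at B3LYP-D3(BJ)/def2-SVP, 11.2 kcal/mol at PBE0-D3(BJ)/def2-TZVP, 18.0 kcal/mol at ωB97X-D/def2-TZVP and 16.5 kcal/mol at ωB97M-V/def2-TZVP. Taken as shifts, set against B3LYP-D3(BJ)/def2-SVP, PBE0-D3(BJ)/def2-TZVP//B3LYP-D3(BJ)/def2-SVP raises the barrier, counted from the separated molecules, by 6.3 kcal/mol, both in electronic energy in the gas phase. In the same way, set against B3LYP-D3(BJ)/def2-SVP, ωB97X-D/def2-TZVP//B3LYP-D3(BJ)/def2-SVP raises the barrier, counted from the separated molecules, by 13.1 kcal/mol, both in electronic energy in the gas phase.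

Last come the solvent models, taken one at a time. For the first solvent, going from the gas phase to a conductor-like polarizable continuum model of acetonitrile at B3LYP-D3(BJ)/def2-SVP, in electronic energy, raises the barrier, counted from the separated molecules, by 2.0 kcal/mol. With its other model, going from the gas phase to the SMD (solvation model based on density) continuum model of acetonitrile at B3LYP-D3(BJ)/def2-SVP, in electronic energy, moves the barrier, counted from the separated molecules, by 0.4 kcal/mol, which counts as about the same. For the second solvent, going from the gas phase to a conductor-like polarizable continuum model of toluene at B3LYP-D3(BJ)/def2-SVP, in electronic energy, raises the barrier, counted from the separated molecules, by 1.1 kcal/mol. With its other model, going from the gas phase to the SMD (solvation model based on density) continuum model of toluene at B3LYP-D3(BJ)/def2-SVP, in electronic energy, moves the barrier, counted from the separated molecules, by 0.0 kcal/mol, which counts as about the same.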